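`CC(=O)OC[C@:6]1(c2ccccc2)[CH2:4][C:7](=O)[O:9]1`

The starting material is a beta-lactone, a four-membered ring with a carbonyl group in it. C6 carries a phenyl group and an acetoxymethyl group. C4 beside it is a bare methylene, C7 is the ring carbonyl carbon, and O9 links C7 back to C6. The step as drawn is `CC(=O)OC[C@:6]1(c2ccccc2)[CH2:4][C:7](=O)[O:9]1>>CC(=O)OC[C:6](c1ccccc1)=[CH2:4].O=[C:7]=[O:9]`. C4-C7 breaks and C6-O9 breaks, while C4-C6 rises to a double bond and O9-C7 rises to a double bond. As drawn, from left to right, this step is a loss of carbon dioxide from a beta-lactone ([2+2] cycloreversion to an alkene).

The forecaster reasoned that C6-O9 would stretch ahead of C4-C7, with positive character building on C6. It reasoned that the phenyl group would stabilize that character and bring the barrier below that of an unsubstituted beta-lactone. The forecaster thought the acetoxymethyl group would offset this slightly. The forecaster reasoned that opening the small ring to carbon dioxide and a conjugated alkene would release energy. The forecaster thought that trading two sigma bonds for one pi bond and one strong carbonyl bond would temper that gain.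

How high is the climb? What follows is electronic energy at ωB97M-V/def2-TZVP on geometries from B3LYP-D3(BJ)/def2-SVP in the gas phase wherever nothing else is named, with each barrier counted from the reactant at its lowest located minimum. The calculation gives a barrier of 39.7 kcal/mol in electronic energy above the reactant at its lowest located minimum at ωB97M-V/def2-TZVP//B3LYP-D3(BJ)/def2-SVP in the gas phase. The blind forecast of 34.0 kcal/mol for the barrier in electronic energy above the reactant at its lowest located minimum at ωB97M-V/def2-TZVP//B3LYP-D3(BJ)/def2-SVP in the gas phase came out 5.7 kcal/mol too low.

Other kinds of energy describe the same saddle point. Next comes a barrier of 37.2 kcal/mol in electronic energy with zero-point energy above the reactant at its lowest located minimum at ωB97M-V/def2-TZVP//B3LYP-D3(BJ)/def2-SVP in the gas phase. One step on stands a barrier of 37.6 kcal/mol in enthalpy above the reactant at its lowest located minimum at ωB97M-V/def2-TZVP//B3LYP-D3(BJ)/def2-SVP in the gas phase. The reactant then faces a barrier of 36.1 kcal/mol in free energy (harmonic, 1 atm) above the reactant at its lowest located minimum at ωB97M-V/def2-TZVP//B3LYP-D3(BJ)/def2-SVP in the gas phase. With the treatment of the soft vibrations changed, the figure is a barrier of 36.6 kcal/mol in free energy (low modes after Grimme, 1 atm) above the reactant at its lowest located minimum at ωB97M-V/def2-TZVP//B3LYP-D3(BJ)/def2-SVP in the gas phase.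

A standard state is the reference to which a free energy is tied: a fixed pressure for a gas, a fixed concentration for a dissolved species. With the reference changed to a concentration, the harmonic treatment gives a barrier of 36.1 kcal/mol in free energy (harmonic, 1 M) above the reactant at its lowest located minimum at ωB97M-V/def2-TZVP//B3LYP-D3(BJ)/def2-SVP in the gas phase. The low-mode treatment on that same reference comes to a barrier of 36.6 kcal/mol in free energy (low modes after Grimme, 1 M) above the reactant at its lowest located minimum at ωB97M-V/def2-TZVP//B3LYP-D3(BJ)/def2-SVP in the gas phase.

Where does the count begin? The path itself starts at a minimum of its own, and counting from there gives a barrier of 39.6 kcal/mol in electronic energy above the minimum at the reactant end of the path at ωB97M-V/def2-TZVP//B3LYP-D3(BJ)/def2-SVP in the gas phase.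

Where does the step lead? The smaller basis gives a reaction energy in electronic energy between the minima at the two ends of the path at B3LYP-D3(BJ)/def2-SVP in the gas phase that comes to -13.5 kcal/mol. The path ends with a reaction energy in electronic energy between the minima at the two ends of the path at ωB97M-V/def2-TZVP//B3LYP-D3(BJ)/def2-SVP in the gas phase that comes to -10.8 kcal/mol. The products show a reaction energy in electronic energy between the separate, relaxed molecules of the two sides at ωB97M-V/def2-TZVP//B3LYP-D3(BJ)/def2-SVP in the gas phase that comes to -7.4 kcal/mol. The blind forecast of -18.0 kcal/mol for the reaction energy in electronic energy between the separate, relaxed molecules of the two sides at ωB97M-V/def2-TZVP//B3LYP-D3(BJ)/def2-SVP in the gas phase came out 10.6 kcal/mol too low.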